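Every bond stays in place on both sides of this step. The pyrrole, its methyl groups, the fluorinated bicyclic lactam and the dimethylamino arm all keep their atoms. Here is the molecule: `[C:7](=[O:2])([NH:5][c:3]1c(C)c([nH][c:4]1C)/C=C1/c2c(NC1=O)ccc(c2)F)/[CH:1]=[CH:8]/CN(C)C`. I see methyl groups on both ring carbons beside C3. C3 holds N5. N5 holds H5 and C7. C7 holds O2 and the alkene carbon C1. The moving part is C7-N5. What happens here is a turn about the bond from carbon to nitrogen in an N-aryl amide. I fix the sides first. At the start H5 stands on the side of O2, and at the end C3 does. Behind geometries and energies stands OrbMol v2, a neural network potential.

A forecaster worked from a note on the starting form, the drawing and the kind of step, with no number in hand. It took the start for the cis-type amide, the less favoured form, with C3 turned toward the vinyl arm, and reasoned that a climb from that raised minimum was smaller than the reverse climb. It judged that the methyl groups flanking C3 held the pyrrole strongly twisted from the amide plane, which left the nitrogen lone pair committed to the carbonyl and placed the barrier near that of a simple secondary amide rather than a flat anilide. It added that the electron-rich pyrrole was a poor acceptor, which pointed the same way. It thought the alkene on C7 competed a little with nitrogen for the carbonyl and still conjugated with it at the saddle point, that the gas phase gave the polar start no stabilisation, and that relief on leaving the crowded form trimmed the climb further. It then pictured the nitrogen turning pyramidal at the transition state and giving up its double-bond character, which stretched C7-N5.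

Now the calculation. Gas-phase electronic energy is meant, counted from the first minimum. I read a barrier of 17.3 kcal/mol. The path began from a single starting conformer. For the barrier the forecast came to 15.0 kcal/mol, 2.3 kcal/mol too low. The end minus the start comes to 0.3 kcal/mol, and the two count as level.

I turn to the geometry. At the saddle point C7-N5 reads 1.45 Å; it is 1.37 Å at the start and 1.37 Å at the end. For the axis at the saddle point the forecast came to 1.44 Å, 0.01 Å too short. C7-C1 is 1.49 Å at the start, 1.48 Å in the transition state and 1.49 Å at the end. The sum of the three bond angles at N5 reads about 330° at the transition state, against 359° at the start and 360° at the end. The torsion O2-C7-N5-H5 passes from about 0° at the start to 65° in the transition state and to about 180° at the end. The torsion angle O2-C7-N5-C3 moves from about -170° through -57° in the transition structure to about -5°. At the saddle point H5 and C3 straddle the carbonyl plane and lean toward O2. The departure from flat about C3-N5 is about 65° at the start, about 90° in the transition structure and about 55° at the end. The tilt about C7-C1, counted from flat, is about 10° at the start, about 5° in the transition state and about 0° at the end. OrbMol v2 was trained to match ωB97M-V in def2-TZVPD. I add a last caveat. Just one of the two paths over the top was followed.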